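Student: If I take this step to other levels of theory, how far does its barrier differ from one level to the next?

Tutor: Let us begin with the reaction as drawn, before any energy: `BrC=[C:1]=[O:7].CO[C:9](C)=[C:3]=O>>CO[C@:9]1(C)/[C:1](=C\Br)[O:7][C:3]1=O`. In `[O:7]=[C:1]=CBr`, a bromine atom is bonded to the carbon next to C1, and C1 is double-bonded to O7. In `CO[C:9](C)=[C:3]=O`, C9 carries a methoxy group and a methyl group and is double-bonded to C3, which carries its own oxygen. Two new bonds form, C9-C1 and C3-O7. C9-C3 drops to a single bond, and C1-O7 drops to a single bond. In the product, C9, C1, O7 and C3 make a four-membered ring. The carbon with the bromine stays double-bonded to C1, and C3 keeps its own oxygen as a carbonyl group.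

As drawn, from left to right, this step is a [2+2] cycloaddition of two ketenes to a 4-alkylidene beta-lactone (the diketene type).

The saddle point and the minima on both sides were optimised at B3LYP-D3(BJ)/def2-SVP, and every other level is a single point on those structures. Two questions are open. How high is the barrier at the level of the geometry? And what do the other levels give for the same structures?

One convention comes now: barriers are counted from the separated molecules; unless something else is named they are given in electronic energy, in the gas phase, at B3LYP-D3(BJ)/def2-SVP. The calculation gives a 12.6 kcal/mol barrier in electronic energy above the separated molecules at B3LYP-D3(BJ)/def2-SVP in the gas phase. Keep the functional and change the basis set, and the same structures carry an 11.4 kcal/mol barrier in electronic energy above the separated molecules at B3LYP-D3(BJ)/6-31G(d)//B3LYP-D3(BJ)/def2-SVP in the gas phase. Keep that basis set and change the functional, and the result is a 12.9 kcal/mol barrier in electronic energy above the separated molecules at M06-2X/6-31G(d)//B3LYP-D3(BJ)/def2-SVP in the gas phase. Two levels remain, and they share a further basis set. One of them yields a 13.0 kcal/mol barrier in electronic energy above the separated molecules at PBE0-D3(BJ)/def2-TZVP//B3LYP-D3(BJ)/def2-SVP in the gas phase. The other yields a 17.8 kcal/mol barrier in electronic energy above the separated molecules at ωB97X-D/def2-TZVP//B3LYP-D3(BJ)/def2-SVP in the gas phase.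

How do the two sides of the step stand against each other? The same order of levels begins with a -43.1 kcal/mol reaction energy in electronic energy between the separate, relaxed molecules of the two sides at B3LYP-D3(BJ)/def2-SVP in the gas phase. Next comes a -44.5 kcal/mol reaction energy in electronic energy between the separate, relaxed molecules of the two sides at B3LYP-D3(BJ)/6-31G(d)//B3LYP-D3(BJ)/def2-SVP in the gas phase. Then stands a -48.9 kcal/mol reaction energy in electronic energy between the separate, relaxed molecules of the two sides at M06-2X/6-31G(d)//B3LYP-D3(BJ)/def2-SVP in the gas phase. The fourth entry is a -46.2 kcal/mol reaction energy in electronic energy between the separate, relaxed molecules of the two sides at PBE0-D3(BJ)/def2-TZVP//B3LYP-D3(BJ)/def2-SVP in the gas phase. The fifth is a -42.5 kcal/mol reaction energy in electronic energy between the separate, relaxed molecules of the two sides at ωB97X-D/def2-TZVP//B3LYP-D3(BJ)/def2-SVP in the gas phase.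

Now to your question itself: how far does each barrier stand from that of the geometry's own level? Take the levels in the same order. For the change of basis set, set against B3LYP-D3(BJ)/def2-SVP, B3LYP-D3(BJ)/6-31G(d)//B3LYP-D3(BJ)/def2-SVP lowers the barrier, counted from the separated molecules, by 1.2 kcal/mol, both in electronic energy in the gas phase. For the change of functional on that basis set, set against B3LYP-D3(BJ)/def2-SVP, M06-2X/6-31G(d)//B3LYP-D3(BJ)/def2-SVP moves the barrier, counted from the separated molecules, by 0.3 kcal/mol, which counts as about the same, both in electronic energy in the gas phase. Of the two remaining levels, set against B3LYP-D3(BJ)/def2-SVP, PBE0-D3(BJ)/def2-TZVP//B3LYP-D3(BJ)/def2-SVP moves the barrier, counted from the separated molecules, by 0.4 kcal/mol, which counts as about the same, both in electronic energy in the gas phase. Finally, set against B3LYP-D3(BJ)/def2-SVP, ωB97X-D/def2-TZVP//B3LYP-D3(BJ)/def2-SVP raises the barrier, counted from the separated molecules, by 5.2 kcal/mol, both in electronic energy in the gas phase.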